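The reactant `C[CH:3]1O[C:6](N)=[C:7](O)[C:9]1=[O:2]` is a five-membered ring made of C3, the ring oxygen, C6, C7 and C9. C3 is a saturated carbon that carries a methyl group and is bonded to the ring oxygen on one side and to the ketone carbon C9 on the other. C6 bears an amino group and is also bonded to the ring oxygen. C7 bears a hydroxyl group and is drawn with a double bond to C6. C9 carries the carbonyl oxygen O2. In the product `C[CH:3]1O[C:6]1(N)[C:7](O)=[C:9]=[O:2]` the atoms C3, C6 and the ring oxygen make up a three-membered ring, and C7, C9 and O2 stand outside it as a chain of two double bonds. Two changes of connectivity are needed. C3-C6 forms. C3-C9 breaks. In the drawn structures C6-C7 drops to a single bond and C7-C9 rises to a double bond. The reacting atoms C3, C6, C7 and C9 form a ring of four atoms at the transition state.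

From the structures alone, the forecaster reasoned that the product, with its small ring and its cumulated double bonds, should lie above the reactant in energy, so the transition state should look like the product. The forecaster argued that cutting a carbon-carbon bond of the ring to reach such a product would be costly, and it expected a high barrier. The forecaster pictured the shift of C3 as one continuous motion over a single transition state, so no intermediate was expected. Within that motion the cleavage was expected to run ahead of the bond making.

Two conventions are needed to follow the path. On energies, unless something else is named, an energy here is an electronic energy at B3LYP-D3(BJ)/def2-SVP in the gas phase, and a barrier is counted from the minimum at the reactant end of the path. On the bonds, by bond order is meant the Wiberg bond order in the IAO basis, by charge the IAO charge.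

The place to look is C3 and its distances to its old partner C9 and its new partner C6. According to the calculation, at 26% of the stretch of the path in which the bonds change the electronic energy at B3LYP-D3(BJ)/def2-SVP in the gas phase is 62.2 kcal/mol above the minimum at the reactant end of the path, with C3-C6 at 2.01 Å (bond order 0.10), C3-C9 at 1.94 Å (0.64). The next thing to look at is the top of the profile, with the same two contacts of C3. There, at 60% of that stretch the energy is 80.6 kcal/mol, with C3-C6 at 1.79 Å (bond order 0.49), C3-C9 at 2.32 Å (0.22).

The climb of the path comes out of the calculation as a barrier of 80.6 kcal/mol in electronic energy above the minimum at the reactant end of the path at B3LYP-D3(BJ)/def2-SVP in the gas phase. A single-point energy on the same geometries gives a barrier of 80.3 kcal/mol in electronic energy above the minimum at the reactant end of the path at ωB97M-V/def2-TZVP//B3LYP-D3(BJ)/def2-SVP in the gas phase. On the height: the blind forecast of 50.0 kcal/mol for the barrier in electronic energy above the minimum at the reactant end of the path at B3LYP-D3(BJ)/def2-SVP in the gas phase lies 30.6 kcal/mol under the calculated value.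

Where does the transition state lie among the bond changes? On its position: the blind forecast that the transition state would be late holds: judged by how far the bond changes have come, the transition state is late. On the form of the path: the forecast that the path would run in one stage holds: the path runs in one stage. On the sequence of the two bonds at C3: the forecast that C3-C9 would change before C3-C6 along the path has the numbers leaning in its favour: the bond orders put C3-C9 ahead, though the lead is not wide enough on every measure for a firm call.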